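Look at the groups on the reacting atoms in the reaction as drawn: `C[C:3]#[N+:7][N-:6]c1ccccc1.Cl[C:4]#[CH:2]>>C[c:3]1[n:7][n:6](-c2ccccc2)[cH:2][c:4]1Cl`. The step drawn here, read from left to right, is a 1,3-dipolar cycloaddition of a nitrile imine to an alkyne. What does the nitrile imine, `C[C:3]#[N+:7][N-:6]c1ccccc1`, bring? It brings a chain of three atoms: C3, N7 and N6. C3 carries a methyl group and is joined to N7 by a triple bond. N7 bears the formal plus charge and has no group beyond its two neighbours in the chain. N6 bears the formal minus charge and carries a phenyl group. And the alkyne, `[CH:2]#[C:4]Cl`? Its two carbons are joined by a triple bond: C4 carries the chlorine and C2 carries the hydrogen. Which bonds must form? There are two. C3-C4 forms, joining the carbon with the methyl group to the carbon with the chlorine. N6-C2 forms, joining the nitrogen with the phenyl group to the carbon with the hydrogen. What do you get? You get `C[c:3]1[n:7][n:6](-c2ccccc2)[cH:2][c:4]1Cl`, with a five-membered ring of C3, N7, N6, C2 and C4. What about the two triple bonds? C3-N7 and C4-C2 are drawn triple on the left and stand as ring bonds on the right. Every structure stays as optimised in the gas phase; a solvent model changes the energy alone; barriers are heights above the separated molecules; all barriers rest on electronic energies from B3LYP-D3(BJ)/def2-SVP. For this step the calculation gives a barrier of 3.9 kcal/mol in the gas phase and of 5.6 kcal/mol in a conductor-like polarizable continuum model of acetonitrile, a shift of +1.7 kcal/mol with the change of medium. In the class as counted, 341 steps, the median shift of the barrier is +2.1 kcal/mol; eight of ten lie between +1.3 kcal/mol and +3.1 kcal/mol; this step belongs to those counted and lies within that span. With a further step of the class in view, add 2.1 kcal/mol to its barrier in the gas phase to estimate the one in the conductor-like model of acetonitrile; the margin on that is 1.0 kcal/mol, the span's greatest distance from the median; no error of a continuum model is in that margin, only the spread of the shift. Carried out on this step, the rule gives 3.9 kcal/mol plus 2.1 kcal/mol, that is 6.0 kcal/mol, and the calculation in the conductor-like model of acetonitrile has 5.6 kcal/mol, and that leaves 0.4 kcal/mol, inside the margin; with nothing added the gap would be 1.7 kcal/mol.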